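Let us start with what is drawn on the board. One partner is `CC[C:8](=[CH2:6])[CH:1]=[O:4]`: an aldehyde whose carbonyl carbon C1 is joined to C8, and C8 carries an ethyl group and a terminal methylene, C6. So O4, C1, C8 and C6 make a chain of four atoms with two double bonds drawn in it. The other partner is `C1C[CH:5]=[CH:3]O1`, a five-membered ring with one oxygen. Its double bond lies between C5 and C3, and C3 is the carbon bonded to the ring oxygen. The product is `CC[C:8]1=[CH:1][O:4][C@@H:3]2OCC[C@@H:5]2[CH2:6]1`.

We read the changes off the drawings. C6-C5 forms. O4-C3 forms. C8-C1 rises to a double bond, while C6-C8, C1-O4 and C5-C3 each drop to a single bond. The reacting atoms form a ring of six atoms at the transition state, and we are looking at the exo path.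

What would one expect with nothing but these structures? The forecaster reasoned that the ring oxygen feeds electron density into the double bond and that C5 should be the nucleophilic carbon. It reasoned that C6 should be the electrophilic end of the aldehyde partner through its conjugation with the carbonyl group. C5 was therefore expected to reach for C6, and the oxygen end was expected to close afterwards. The forecaster argued that the oxygen on C3 should stabilise positive charge growing there, so the saddle should come on the early side. It expected good electronic matching without a catalyst to keep the barrier within reach for a cycloaddition. It pictured one saddle and no intermediate, so the path should have a single stage.

Now we walk along the path, and we need our conventions: the level is B3LYP-D3(BJ)/def2-SVP in the gas phase and the energies are given in electronic energy, unless something else is named; a barrier is counted from the complex of the two partners. One more word on terms: by bond order is meant the Wiberg bond order in the IAO basis, by charge the IAO charge.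

We look at the two gaps near the reactant end, carbon to carbon and oxygen to carbon: 3% into the stretch of the path in which the bonds change, the electronic energy at B3LYP-D3(BJ)/def2-SVP in the gas phase stands at 9.6 kcal/mol above the complex of the two partners; C6-C5 is 2.58 Å long (bond order 0.08), O4-C3 is 2.61 Å long (0.04).

How high is the top? At the summit we find a barrier in electronic energy above the complex of the two partners at B3LYP-D3(BJ)/def2-SVP in the gas phase that comes to 17.7 kcal/mol. Beside it stands a barrier in electronic energy above the complex of the two partners at ωB97M-V/def2-TZVP//B3LYP-D3(BJ)/def2-SVP in the gas phase that comes to 23.5 kcal/mol. On the height, the blind forecast of 16.0 kcal/mol for the barrier in electronic energy above the complex of the two partners at B3LYP-D3(BJ)/def2-SVP in the gas phase came out 1.7 kcal/mol too low, which counts as a hit.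

Where does that summit lie? The blind forecast that the transition state would be early holds: judged by how far the bond changes have come, the transition state is early.

Next we go past the top and watch the same two contacts again, with an eye on the oxygen end: 76% into the stretch of the path in which the bonds change, the electronic energy at B3LYP-D3(BJ)/def2-SVP in the gas phase stands at 2.6 kcal/mol below the complex of the two partners; C6-C5 is 1.57 Å long (bond order 0.95), O4-C3 is 1.92 Å long (0.58).

Do the two new bonds change one after the other? Turning to the sequence: the blind forecast that C6-C5 would change before O4-C3 along the path holds: along the path O4-C3 lags behind C6-C5.

That leaves the profile as a whole. The forecast that the path would run in one stage holds: the path has a single stage.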